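The structures in `[CH2:3]=[NH+:6][CH2-:9].Fc1cccc(C[C:5]#[CH:1])c1>>Fc1cccc(C[C:5]2=[CH:1][CH2:3][NH:6][CH2:9]2)c1` put two bare methylene ends, C3 and C9, on either side of N6, and nothing else sits on that three-atom chain. On the other partner, C1 carries its hydrogen and C5 carries a methylene group leading to a benzene ring with fluorine on it. The step drawn here, read from left to right, is a 1,3-dipolar cycloaddition of an azomethine ylide to an alkyne. Two bonds form, C3-C1 and C9-C5, and C3-N6 drops to a single bond. The product as drawn holds a five-membered ring containing one nitrogen. The double bond of that ring lies between C1 and C5.

The forecaster reasoned that the two ends of the ylide were equivalent. It argued that this bare dipole should have a very high-lying filled orbital. It expected a small gap to the empty orbital of even an unactivated alkyne, so the barrier should be low. The forecaster judged the distant fluorine too remote to tune the triple bond. The forecaster expected a strongly negative reaction energy as well. It reasoned that two new carbon-carbon sigma bonds would be made while one pi component of the triple bond and the delocalization of the ylide would be lost. It thought that the pi bond given up by an alkyne would be a weak one, and that the energy drop should be large on that account.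

In the calculation, the reacting atoms at the transition state form a ring of five atoms. What follows is electronic energy at ωB97M-V/def2-TZVP on geometries from B3LYP-D3(BJ)/def2-SVP in the gas phase, with each barrier counted from the complex of the two partners, wherever nothing else is named. The calculation finds a barrier of 6.8 kcal/mol above the complex of the two partners, in electronic energy at ωB97M-V/def2-TZVP//B3LYP-D3(BJ)/def2-SVP in the gas phase. As for the height of the saddle point, the blind forecast of 8.0 kcal/mol for the barrier in electronic energy above the complex of the two partners at ωB97M-V/def2-TZVP//B3LYP-D3(BJ)/def2-SVP in the gas phase turned out 1.2 kcal/mol too high, which counts as a hit.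

The first correction brings a barrier of 7.5 kcal/mol above the complex of the two partners, in electronic energy with zero-point energy at ωB97M-V/def2-TZVP//B3LYP-D3(BJ)/def2-SVP in the gas phase. Going from electronic energy to electronic energy with zero-point energy at B3LYP-D3(BJ)/def2-SVP in the gas phase moves the barrier, counted from the complex of the two partners, by 0.7 kcal/mol: the two values count as about the same. The enthalpy of activation is the heat content of the saddle point minus that of its starting minimum, with vibrational and thermal energy counted in. For this step the computed value is a barrier of 6.4 kcal/mol above the complex of the two partners, in enthalpy at ωB97M-V/def2-TZVP//B3LYP-D3(BJ)/def2-SVP in the gas phase. Going from electronic energy to enthalpy at B3LYP-D3(BJ)/def2-SVP in the gas phase moves the barrier, counted from the complex of the two partners, by 0.4 kcal/mol: the two values count as about the same. The next kind of energy yields a barrier of 9.5 kcal/mol above the complex of the two partners, in free energy (harmonic, 1 atm) at ωB97M-V/def2-TZVP//B3LYP-D3(BJ)/def2-SVP in the gas phase. Going from electronic energy to free energy (harmonic, 1 atm) at B3LYP-D3(BJ)/def2-SVP in the gas phase raises the barrier, counted from the complex of the two partners, by 2.7 kcal/mol. Treating the low modes apart yields a barrier of 8.9 kcal/mol above the complex of the two partners, in free energy (low modes after Grimme, 1 atm) at ωB97M-V/def2-TZVP//B3LYP-D3(BJ)/def2-SVP in the gas phase. Going from electronic energy to free energy (low modes after Grimme, 1 atm) at B3LYP-D3(BJ)/def2-SVP in the gas phase raises the barrier, counted from the complex of the two partners, by 2.1 kcal/mol. For the standard state, the harmonic treatment gives a barrier of 9.5 kcal/mol above the complex of the two partners, in free energy (harmonic, 1 M) at ωB97M-V/def2-TZVP//B3LYP-D3(BJ)/def2-SVP in the gas phase. The treatment of low modes gives a barrier of 8.9 kcal/mol above the complex of the two partners, in free energy (low modes after Grimme, 1 M) at ωB97M-V/def2-TZVP//B3LYP-D3(BJ)/def2-SVP in the gas phase.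

The path ends with a reaction energy of -81.6 kcal/mol between the minima at the two ends of the path, in electronic energy at ωB97M-V/def2-TZVP//B3LYP-D3(BJ)/def2-SVP in the gas phase. The calculation also holds a reaction energy of -76.0 kcal/mol between the minima at the two ends of the path, in electronic energy at B3LYP-D3(BJ)/def2-SVP in the gas phase. The blind forecast of -72.0 kcal/mol for the reaction energy in electronic energy between the minima at the two ends of the path at ωB97M-V/def2-TZVP//B3LYP-D3(BJ)/def2-SVP in the gas phase turned out 9.6 kcal/mol too high.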